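`c1ccc([C:3]#[N+:4][S-:2])cc1.C[C:9]#[C:5]C(F)(F)F>>C[c:9]1[c:3](-c2ccccc2)[n:4][s:2][c:5]1C(F)(F)F`

`Fc1ccccc1[C:3]#[N+:4][S-:2].C[C:9]#[C:5]C(F)(F)F>>C[c:9]1[c:3](-c2ccccc2F)[n:4][s:2][c:5]1C(F)(F)F`

The two reactions shown share their class: either one, taken from left to right as drawn, is a 1,3-dipolar cycloaddition of a nitrile sulfide to an alkyne.

Both reactions start from the same alkyne: C9 and C5 joined by a triple bond, with a methyl group on C9 and a trifluoromethyl group on C5. Its partner on the left-hand side is a nitrile sulfide, a chain in which C3 is triple-bonded to N4 and N4 is singly bonded to S2, with a formal positive charge on N4 and a formal negative charge on S2. The right-hand side of each reaction is a single molecule with a five-membered ring and no formal charges. Its ring runs S2, N4, C3, C9, C5 and back to S2. Two bonds form in both the phenyl member and the 2-fluorophenyl member: C3-C9 and S2-C5. That ties the two ends of the alkyne to the two ends of the chain. No pair of atoms bonded on the left-hand side ends up unbonded; what is gone is the two triple bonds, C3-N4 and C9-C5, each of which is now a bond of the ring. The one group that changes is the aromatic ring on C3: a plain phenyl ring in the phenyl member, a ring carrying one fluorine in the 2-fluorophenyl member. C3 is an atom whose bonds change, so on both sides the group sits directly on a reacting atom. The fluorine stands on the ring carbon next to the one bonded to C3.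

Reaction energies are ranked with their signs, the more negative being the lower, and not ranked at 1.0 kcal/mol or less apart; either member's reaction energy is a difference between the separate, relaxed molecules of the two sides: right-hand side less left-hand side; the structures of reactants and products were optimised once, at B3LYP-D3(BJ)/def2-SVP, and both levels use them; gas phase and electronic energy are common to the four reaction energies.

At B3LYP/def2-SVP the reaction energy of the phenyl member is -67.6 kcal/mol and that of the 2-fluorophenyl member -68.9 kcal/mol; the two differ by 1.3 kcal/mol, with the 2-fluorophenyl member the lower.

At B3LYP-D3(BJ)/def2-SVP the phenyl member shows a reaction energy of -77.6 kcal/mol, the 2-fluorophenyl member one of -78.9 kcal/mol, so that the 2-fluorophenyl member lies 1.3 kcal/mol lower.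

The difference, the 2-fluorophenyl member's reaction energy less the phenyl member's, is itself a reaction energy: that of a formal exchange, the 2-fluorophenyl member's reaction run forwards and the phenyl member's run backwards.

The phenyl member's reaction energy shifts by -10.0 kcal/mol between B3LYP/def2-SVP and B3LYP-D3(BJ)/def2-SVP; the 2-fluorophenyl member's shifts by -10.0 kcal/mol; the difference is -1.3 kcal/mol both times: unchanged to the tenth.

Within the class (363 counted pairs from 281 reactions), one reaction energy shifts by 8.2 kcal/mol and a pair's difference by 0.3 kcal/mol (median sizes); in eight pairs out of ten the difference changes by 0.9 kcal/mol at most; 216 pairs can be ranked at B3LYP/def2-SVP, and at B3LYP-D3(BJ)/def2-SVP the ranking is unchanged in 176, reversed in none and lost, as too close, in 40; that count includes this pair.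

Looking ahead to the next pair of this class, the difference at B3LYP-D3(BJ)/def2-SVP can be put equal to the one at B3LYP/def2-SVP, a rule that is off by 0.9 kcal/mol or less eight times out of ten; in 176 of the 216 ranked pairs the lower member stays the same; one reaction energy alone shifts by 8.2 kcal/mol in the median, at least double the 0.3 kcal/mol of a difference; the 0.9 kcal/mol reflects how the differences scatter, not how accurate either level is.

In this pair the difference is the same to the tenth at both settings, within the rule's 0.9 kcal/mol; and the 2-fluorophenyl member keeps the lower reaction energy from B3LYP/def2-SVP to B3LYP-D3(BJ)/def2-SVP.

How often such an estimate holds was counted on some computed cases of the class; for further cases it may hold less often.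

With the geometries unchanged, a better level, ωB97M-V/def2-TZVP, gives reaction energies of -85.1 kcal/mol for the phenyl member and -86.9 kcal/mol for the 2-fluorophenyl member.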